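The first thought on seeing `O=c1o[cH:6][cH:2][cH:8][cH:3]1.CO/[CH:5]=[CH:4]/C=O>>CO[C@H:5]1[C@H:6]2OC(=O)[C@H:3]([CH:8]=[CH:2]2)[C@@H:4]1C=O` goes to the ring on the left. The forecaster pictured its carbons from C6 round to C3 as the four-carbon component, with the alkene carbons C4 and C5 as the two-carbon one. As drawn, from left to right, this step is a Diels-Alder reaction of a 2-pyrone with an alkene. Partner A is `O=c1[cH:3][cH:8][cH:2][cH:6]o1`, which bears C2, C3, C6 and C8, and partner B is `CO/[CH:5]=[CH:4]/C=O`, which bears C4 and C5. The drawn product shows C3-C4 and C6-C5 as new bonds, and a new carbon ring closes through C3, C8, C2, C6, C5 and C4. In that product C8-C2 is a double bond, C4-C5 is a single bond, and the ester link bridges C6 and C3.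

Which of the two new bonds should run ahead on the way to the saddle point? The forecaster reasoned that the ring oxygen would donate into the ring, but mistakenly took this to make C6 the most nucleophilic end, when in this pyrone C3 is the nucleophilic end and C6 the electrophilic one. It reasoned that the ester carbonyl would withdraw from C3. The forecaster judged that C5 should stay the more electrophilic alkene carbon because it stands beta to the aldehyde. From its mistaken view of C6, the forecaster concluded that C6 with C5 would be the best match and that this bond should be the shorter of the two. The forecaster expected C3-C4 to trail because it would pair two comparatively electron-poor carbons (a mistake, as C3 and C4 are the more electron-rich ends of the diene and the alkene) and would be held back by the aldehyde.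

How high should the barrier be, and where should the saddle point sit? The forecaster reasoned that the ring would have to give up its delocalisation. It also reasoned that the methoxy group would deactivate the alkene toward the ring. The forecaster expected some stabilising overlap from the s-cis aldehyde to offset part of that cost. The forecaster judged that the transition state would sit centrally with the ring only partly formed.

Where do the two forming bonds stand in the calculation? As a yardstick, the path closes with C3-C4 measuring 1.57 Å at the product end of the path and C6-C5 measuring 1.55 Å. The optimised structure has C3-C4 measuring 2.37 Å at the transition state. The forecast of 2.45 Å for C3-C4 came out 0.08 Å too long, which counts as a hit. At the other end of the alkene, the saddle point has C6-C5 measuring 1.91 Å. The forecast of 2.15 Å for C6-C5 came out 0.24 Å too long.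

Next comes the energy. The setting, unless another is named: electronic energy, ωB97M-V/def2-TZVP//B3LYP-D3(BJ)/def2-SVP, the gas phase, with a barrier measured from the complex of the two partners. Which pair of frontier orbitals lies closer? The gap from the HOMO of partner B to the LUMO of partner A at B3LYP-D3(BJ)/def2-SVP, 4.8 eV, is smaller than the gap from the HOMO of partner A to the LUMO of partner B at B3LYP-D3(BJ)/def2-SVP, 5.3 eV. What do the two partners pay to reach the shape of the saddle point, and what do they get back? The 29.3 kcal/mol of electronic energy to distort partner A, the 18.3 kcal/mol of electronic energy to distort partner B and the electronic interaction energy of -27.4 kcal/mol between them add up to the barrier of 20.2 kcal/mol in electronic energy above the separated molecules at B3LYP-D3(BJ)/def2-SVP in the gas phase.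

How does the whole step balance, and how high is the climb? The balance of the step is a -10.6 kcal/mol reaction energy at ωB97M-V/def2-TZVP//B3LYP-D3(BJ)/def2-SVP in the gas phase, in electronic energy, between the minima at the two ends of the path. The climb comes out as a 31.7 kcal/mol barrier at ωB97M-V/def2-TZVP//B3LYP-D3(BJ)/def2-SVP in the gas phase, in electronic energy, above the complex of the two partners. The blind forecast of 22.0 kcal/mol for the barrier in electronic energy above the complex of the two partners at ωB97M-V/def2-TZVP//B3LYP-D3(BJ)/def2-SVP in the gas phase came out 9.7 kcal/mol too low.

How far have the bonds come at the saddle point? By bond order is meant the Wiberg bond order in the IAO basis, at B3LYP-D3(BJ)/def2-SVP. The calculation has a bond order of 0.31 for C3-C4 at the transition state and a bond order of 0.55 for C6-C5. C3-C4 has covered 33% of the way to its product bond order, and C6-C5 has covered 57% of the way to its product bond order. The two forming bonds have made 45% of their change in bond order on average. Around the pyrone ring the same structure has a bond order of 1.35 for C3-C8, a bond order of 1.53 for C8-C2 and a bond order of 1.25 for C2-C6. The alkene of partner B stands at a bond order of 1.25 for C4-C5. The saddle point is marked by a single imaginary frequency of 550i cm-1. Of the stretching of the two forming bonds in the imaginary mode, C6-C5 makes up 76%. The structure has a synchronicity of 0.73 at the transition state. Along the path C3-C4 lags behind C6-C5. The path has a single stage. As to the place of the saddle point on that path, the blind forecast that the transition state would be central holds: the saddle point is central.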